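Student: In the closure of `C/[CH:3]=[C:6](\N)[CH:4]=[C:1]=O` to `CC1C(=O)C=C1N`, where along the path does the new bond appear, and how high is the climb?

Tutor: Look at the ring of four atoms in which everything happens: C3, C6, C4 and C1. With labels the reaction is `C/[CH:3]=[C:6](\N)[CH:4]=[C:1]=O>>C[CH:3]1[C:1](=O)[CH:4]=[C:6]1N`. In the open chain, C3 carries a methyl group and is drawn with a double bond to C6. C6 carries the amino group and is drawn with a single bond to C4. C4 is drawn with a double bond to C1, and C1 is the carbon that also holds the oxygen. The two ends of this chain of four carbons, C3 and C1, are not bonded in the starting material.

Now read the product. C3-C1 forms, and that closes the four-membered ring. C6-C3 drops to a single bond. C6-C4 rises to a double bond. C4-C1 drops to a single bond. The carbon-oxygen double bond on C1 is drawn the same on both sides, and so are the methyl and amino groups. So one new bond is made and three drawn bonds around the ring shift.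

That leaves questions the drawings cannot answer. How far apart are C3 and C1 where the bond changes set in, and what has the molecule paid in energy at that place? Where does the top of the path lie? How high is it? And what does the new bond look like on the way to the product?

Two conventions are needed. As for the energies, energies are given in electronic energy at B3LYP-D3(BJ)/def2-SVP in the gas phase, unless something else is named, and a barrier is counted from the minimum at the reactant end of the path. As for the bonds, bond orders are Wiberg bond orders in the IAO basis and charges are IAO charges.

Start at the reactant end of the stretch and look at the gap between the two chain ends. The calculation gives this position: 1% into the stretch of the path in which the bonds change, the electronic energy at B3LYP-D3(BJ)/def2-SVP in the gas phase stands at 8.0 kcal/mol above the minimum at the reactant end of the path; C3-C1 is 2.56 Å long (bond order 0.09).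

The next thing to ask is whether anything interrupts the way to the ring. According to the calculation, the path has a single stage.

Then the top. Where does it stand? The calculation finds that the transition state comes at 40% of the stretch of the path in which the bonds change. As a description of its character, judged by how far the bond changes have come, the transition state is central.

How high is it? For the path itself the calculation gives a barrier of 15.7 kcal/mol in electronic energy above the minimum at the reactant end of the path at B3LYP-D3(BJ)/def2-SVP in the gas phase. On the same geometries, the second method gives a barrier of 18.3 kcal/mol in electronic energy above the minimum at the reactant end of the path at ωB97M-V/def2-TZVP//B3LYP-D3(BJ)/def2-SVP in the gas phase.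

You also asked where the new bond appears. One marker the calculation offers is that C3-C1 reaches half of its change at 46% of the stretch of the path in which the bonds change.

Finally, go on towards the product end and look once again at the distance between C3 and C1, at the bond order between them, and at the energy that remains. There the calculation shows that 76% into the stretch of the path in which the bonds change, the electronic energy at B3LYP-D3(BJ)/def2-SVP in the gas phase stands at 6.2 kcal/mol above the minimum at the reactant end of the path; C3-C1 is 1.78 Å long (bond order 0.76).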